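Five reacting atoms make the ring in which the bonds change in `CC(=O)[C:2](=[CH2:5])[CH2:3][O:4][S@:6](C)=O>>CC(=O)[C:2]([CH2:5][S@@:6](C)(=O)=[O:4])=[CH2:3]`: C5, C2, C3, O4 and S6. As drawn, from left to right, this step is a [2,3] rearrangement of an allyl sulfinate to an allyl sulfone.

Start with what the drawing gives. On the left, S6 carries a methyl group and a doubly bonded oxygen, and it is tied through O4 to the methylene carbon C3. C3 is bonded to C2, and C2 carries the acetyl group and a double bond to the methylene end C5. On the right, S6 is bonded to C5 and holds two doubly bonded oxygens, one of them O4, beside its methyl group. Reading across, C5-S6 forms and C3-O4 breaks. C5-C2 drops to a single bond, C2-C3 rises to a double bond, and O4-S6 gains double-bond character.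

A chemist planning around this step wants one number for the climb, and the saddle point between these structures has several correct ones. How high is it? Which kind of energy is being quoted? How far does the figure move from one kind to the next, and how far when the same structures are handed to other levels of theory? And where does the step end?

One convention has to come first: here the level is ωB97M-V/def2-TZVP//B3LYP-D3(BJ)/def2-SVP in the gas phase, energies are told in electronic energy and a barrier is measured from the reactant at its lowest located minimum, save where something else is named. Reaching the saddle point from the allyl sulfinate takes a barrier of 31.7 kcal/mol at ωB97M-V/def2-TZVP//B3LYP-D3(BJ)/def2-SVP in the gas phase, in electronic energy, above the reactant at its lowest located minimum. That electronic figure is the starting point for a walk through the other kinds of energy.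

Zero-point energy is the vibrational energy that a molecule keeps even in its lowest quantum state. Bringing that term in gives a barrier of 30.7 kcal/mol at ωB97M-V/def2-TZVP//B3LYP-D3(BJ)/def2-SVP in the gas phase, in electronic energy with zero-point energy, above the reactant at its lowest located minimum. At B3LYP-D3(BJ)/def2-SVP in the gas phase, electronic energy with zero-point energy in place of electronic energy moves the barrier, counted from the reactant at its lowest located minimum, by 1.0 kcal/mol: the two values count as about the same.

Enthalpy is the next kind along, and the step then has a barrier of 30.4 kcal/mol at ωB97M-V/def2-TZVP//B3LYP-D3(BJ)/def2-SVP in the gas phase, in enthalpy, above the reactant at its lowest located minimum. At B3LYP-D3(BJ)/def2-SVP in the gas phase, enthalpy in place of electronic energy lowers the barrier, counted from the reactant at its lowest located minimum, by 1.3 kcal/mol.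

Free energy comes after that, with a barrier of 31.4 kcal/mol at ωB97M-V/def2-TZVP//B3LYP-D3(BJ)/def2-SVP in the gas phase, in free energy (harmonic, 1 atm), above the reactant at its lowest located minimum. At B3LYP-D3(BJ)/def2-SVP in the gas phase, free energy (harmonic, 1 atm) in place of electronic energy moves the barrier, counted from the reactant at its lowest located minimum, by 0.3 kcal/mol: the two values count as about the same.

I check next how the low modes were treated. The calculation has a barrier of 31.1 kcal/mol at ωB97M-V/def2-TZVP//B3LYP-D3(BJ)/def2-SVP in the gas phase, in free energy (low modes after Grimme, 1 atm), above the reactant at its lowest located minimum. At B3LYP-D3(BJ)/def2-SVP in the gas phase, free energy (low modes after Grimme, 1 atm) in place of electronic energy moves the barrier, counted from the reactant at its lowest located minimum, by 0.6 kcal/mol: the two values count as about the same.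

Last comes the standard state. The harmonic treatment brings a barrier of 31.4 kcal/mol at ωB97M-V/def2-TZVP//B3LYP-D3(BJ)/def2-SVP in the gas phase, in free energy (harmonic, 1 M), above the reactant at its lowest located minimum. With the low modes after Grimme, the step has a barrier of 31.1 kcal/mol at ωB97M-V/def2-TZVP//B3LYP-D3(BJ)/def2-SVP in the gas phase, in free energy (low modes after Grimme, 1 M), above the reactant at its lowest located minimum.

Now I hold the structures still, keep to electronic energy, and swap the level alone. Keeping the structures of the saddle point and of the minima on both sides as B3LYP-D3(BJ)/def2-SVP gave them, the barrier in electronic energy above the reactant at its lowest located minimum in the gas phase is 33.0 kcal/mol at B3LYP-D3(BJ)/def2-SVP, 30.9 kcal/mol at B3LYP/6-31G(d), 33.1 kcal/mol at M06-2X/def2-TZVP and 31.7 kcal/mol at ωB97M-V/def2-TZVP. Two of these can be held directly against the level that made the geometries. With B3LYP-D3(BJ)/def2-SVP as the reference, B3LYP/6-31G(d)//B3LYP-D3(BJ)/def2-SVP gives a barrier, counted from the reactant at its lowest located minimum, that is 2.1 kcal/mol lower, in electronic energy in the gas phase. With B3LYP-D3(BJ)/def2-SVP as the reference, M06-2X/def2-TZVP//B3LYP-D3(BJ)/def2-SVP moves the barrier, counted from the reactant at its lowest located minimum, by no more than 0.1 kcal/mol, in electronic energy in the gas phase: the two values count as about the same.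

That leaves the other end of the path, the allyl sulfone. The step shows a 1.2 kcal/mol reaction energy at B3LYP-D3(BJ)/def2-SVP in the gas phase, in electronic energy, between the minima at the two ends of the path. The sulfone comes out with a -13.7 kcal/mol reaction energy at ωB97M-V/def2-TZVP//B3LYP-D3(BJ)/def2-SVP in the gas phase, in electronic energy, between the minima at the two ends of the path.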